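`C[C:9](=[CH2:7])[C-:2](c1cccc(F)c1)[N+:3](C)=[CH2:4]`

Notes to self on this step. C4-C7 is the bond to make, and no bond gets broken outright: `C[C:9](=[CH2:7])[C-:2](c1cccc(F)c1)[N+:3](C)=[CH2:4]>>C[C:9]1=[C:2](c2cccc(F)c2)[N:3](C)[CH2:4][CH2:7]1`. The step drawn here, read from left to right, is a 1,5-electrocyclisation of a C-vinyl azomethine ylide.

Reading the drawing atom by atom. C2 carries the formal minus charge and the fluorophenyl ring. N3, bonded to C2, carries the formal plus charge, a methyl group and the double bond to the methylene carbon C4. On the other side of C2 stands C9, with its own methyl group and a double bond to the methylene carbon C7. So the chain runs C4, N3, C2, C9, C7, and its two methylene ends are the atoms that have to join. The ring in the drawn product has five atoms, one of them nitrogen. That product carries no formal charges. The fluorophenyl ring and both methyl groups stay as drawn on each side. The rest of the bookkeeping comes from the drawing too: N3-C4 drops to a single bond, C9-C7 drops to a single bond and C2-C9 rises to a double bond.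

Now the computed path, for which two conventions matter. Unless something else is named, an energy here is an electronic energy at B3LYP-D3(BJ)/def2-SVP in the gas phase and a barrier is counted from the minimum at the reactant end of the path. Also, the bond orders are of Wiberg's kind, in the IAO basis. The path runs in one stage.

The atoms to watch are C4 and C7. At 1% of the stretch of the path in which the bonds change, the electronic energy at B3LYP-D3(BJ)/def2-SVP in the gas phase is 5.3 kcal/mol above the minimum at the reactant end of the path, with C4-C7 at 2.75 Å (bond order 0.18).

Where does the transition state lie? The transition state is reached at 29% of the stretch of the path in which the bonds change. And how far apart are C4 and C7 there? At 29% of the stretch of the path in which the bonds change, the electronic energy at B3LYP-D3(BJ)/def2-SVP in the gas phase is 8.3 kcal/mol above the minimum at the reactant end of the path, with C4-C7 at 2.47 Å (bond order 0.38). How far has the bond change come at that saddle point? Judged by how far the bond change has come at the transition state, 28% (under 40% early, over 60% late), the transition state is early; the per cent of the stretch says where it lies on the way, which is another measure. How high is the climb to it? The computed figure is an 8.3 kcal/mol barrier at B3LYP-D3(BJ)/def2-SVP in the gas phase, in electronic energy, above the minimum at the reactant end of the path. A second estimate of the same climb is an 8.5 kcal/mol barrier at ωB97M-V/def2-TZVP//B3LYP-D3(BJ)/def2-SVP in the gas phase, in electronic energy, above the minimum at the reactant end of the path.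

At what point of the stretch has C4-C7 reached the midpoint of its change? C4-C7 has made half of its change by 45% of the stretch of the path in which the bonds change.

Now back to C4 and C7. At 98% of the stretch of the path in which the bonds change, the electronic energy at B3LYP-D3(BJ)/def2-SVP in the gas phase is 31.2 kcal/mol below the minimum at the reactant end of the path, with C4-C7 at 1.70 Å (bond order 0.96). The point at 98% of that stretch is not the path's end: its energy stands 15.1 kcal/mol above the minimum at the product end of the path. The calculation gives a -46.3 kcal/mol reaction energy at B3LYP-D3(BJ)/def2-SVP in the gas phase, in electronic energy, between the minima at the two ends of the path.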